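Bonds first. `[RhH:4]<-1(<-[CH2:3]=[CH:1]1COc1ncnc2n(cnc12)[C@@H]1COc2c(cccc2)CO1)(<-[P](C)(C)c1ccccc1)(<-[C-]#[O+])<-[C-]#[O+]>>[Rh:4](<-[C-]#[O+])([C@H:1]([CH3:3])COc1ncnc2c1ncn2[C@H]1OCc2c(cccc2)OC1)(<-[C-]#[O+])<-[P](C)(C)c1ccccc1` In the drawing C3-H4 forms while Rh4-H4 and Rh4-C3 break. The step is a hydride shift from rhodium to the end carbon of a bound alkene. I look at the metal now. In the starting complex Rh4 carries dimethylphenylphosphine and two carbon monoxide ligands. H4 sits on it too, and the alkene holds on through C1 and C3. C1 carries the arm: a methylene, an oxygen, then a purine with a benzo-fused ring on its nitrogen. At the start the alkene lies across the line from Rh4 to H4, so its turn is part of the climb. Both energies and geometries come from OrbMol v2, a neural network potential.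

A forecaster wrote down a blind estimate; it saw the structures, the kind of step and a remark on the starting form, and no number. It read the start as an electron-saturated hydride and reasoned that turning the alkene would cost back-donation from the metal, which the carbonyls already competed for, leaving a good part of the barrier paid before any hydrogen moved. Hydride transfer to a rhodium-bound alkene struck it as easy, with H4 a tiny, spherical migrating group, and it settled on a moderate barrier. It then nudged that barrier up a little, as placing the metal on the substituted C1 added crowding beside the phosphine and the electron-withdrawing oxymethyl arm helped only slightly. It pictured a compact saddle point, early to central, with H4 bridging the metal and C3, Rh4-H4 stretched only a little and C3-H4 still long. For the product it foresaw an unsaturated alkyl, probably with a weak contact from the new methyl group. It weighed the new carbon-hydrogen and metal-carbon bonds against the lost metal-hydrogen bond and the alkene's side-on hold, and judged that unsaturation and branched crowding would limit the gain to a mild release of energy.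

Now the calculation. OrbMol v2 imitates ωB97M-V/def2-TZVPD, and a small network taught at this level on similar steps corrected the electronic energies. I read the energies first. The scale is gas-phase electronic energy, from the starting minimum. I get a 13.5 kcal/mol barrier. One initial conformer lies behind the barrier. One arrangement of the ligands was computed. The guess of 13.5 kcal/mol for the barrier met the computed value. Next I check the end of the step. The second minimum sits 8.0 kcal/mol below the first. That leaves 21.5 kcal/mol for the reverse step. On end minus start the forecaster offered -6.0 kcal/mol, which is 2.0 kcal/mol too high. Zero-point energy is not part of the electronic energies, and a hydrogen moves in this step.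

Now the geometry. I take the moving hydrogen first. Rh4-H4 runs from 1.57 Å in the reactant form to 1.63 Å at the saddle. The forecast of 1.64 Å for Rh4-H4 in the transition structure lay 0.01 Å too long. C3-H4 is 1.63 Å at the transition state and 1.09 Å in the product form. For C3-H4 at the saddle point the forecast stood at 1.70 Å, 0.07 Å too long. The alkene carbons come next. Rh4-C3 is 2.26 Å in the transition state, while Rh4-C1 comes to 2.14 Å at the saddle. C1-C3 is 1.39 Å in the reactant form, 1.42 Å in the transition structure and 1.53 Å in the product form. The angles come last. The angle C1-Rh4-H4 is 79° in the transition state, and the angle Rh4-H4-C3 measures 88° at the transition state.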